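Note to self: start with what sits at the reacting atoms, as drawn: `[CH:6]#[N+:5][CH2-:4].C/[CH:7]=[CH:8]/Sc1ccccc1>>C[C@H:7]1[CH2:4][N:5]=[CH:6][C@@H:8]1Sc1ccccc1`. The step drawn here, read from left to right, is a 1,3-dipolar cycloaddition of a nitrile ylide to an alkene.

The ylide is a chain of three heavy atoms, and hydrogen is the only thing attached to that chain. C6 is one terminus: it carries one hydrogen and a triple bond to N5. N5 stands in the middle, bears no hydrogen and has the formal positive charge. C4 is the other terminus, a methylene end with two hydrogens and the formal negative charge.

The alkene has one substituent and one hydrogen on each of its two carbons. C7 bears a methyl group. C8 bears the phenylthio group, so a sulfur sits directly on a reacting atom, and the phenyl ring hangs on that sulfur. As drawn, the methyl and phenylthio groups are trans across the double bond.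

Now the changes. Each terminus of the ylide binds one alkene carbon, and two bonds form. C6-C8 forms, joining the hydrogen-bearing terminus to the carbon that holds sulfur. C4-C7 forms, joining the methylene end to the carbon that holds the methyl group. The scheme shows this pairing of ends alone. C8-C7 drops to a single bond. The triple bond at N5 appears as a double bond on the right of the arrow.

What is new in the product: a five-membered ring with one nitrogen in it, and no formal charges. C7 now carries the methyl group, a hydrogen and the link to C4. C8 carries the phenylthio group, a hydrogen and the link to C6. Both are drawn as defined stereocentres.

Both barriers count from the separated molecules, at B3LYP-D3(BJ)/def2-SVP, with geometries and harmonic frequencies of that level, as ideal gases at 298.15 K and 1 atm each; in this class two molecules meet at the saddle point. The Gibbs free energy of activation is the electronic barrier plus the changes in zero-point energy and thermal enthalpy, plus the entropy term, which is minus the temperature times the change in entropy. 5.0 kcal/mol in electronic energy, 18.2 kcal/mol in free energy: a correction of +13.2 kcal/mol. By itself the entropy term is +12.4 kcal/mol: two molecules that moved freely are one unit at the saddle point, and that motion is now vibration. In the 104 reactions counted for this class the median correction is +13.2 kcal/mol, four in five from +12.6 kcal/mol to +13.8 kcal/mol; here it lies inside that range. A margin of 0.6 kcal/mol around the electronic barrier plus 13.2 kcal/mol took in at least four in five of these reactions: keep it for a further reaction. 5.0 kcal/mol plus 13.2 kcal/mol makes 18.2 kcal/mol; computed: 18.2 kcal/mol; the gap, 0.0 kcal/mol, lies inside the margin.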